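The bonds to be made in `O=C[C:1]([CH:9]=[CH2:2])=[CH2:6].C[C:4](c1ccccc1)=[S:5]>>C[C@:4]1(c2ccccc2)[CH2:2][CH:9]=[C:1](C=O)[CH2:6][S:5]1` are C2-C4 and C6-S5; what has to be broken is one of the two bonds in each of the double bonds C1-C6, C2-C9 and C4-S5. The step drawn here, read from left to right, is a hetero-Diels-Alder reaction of a diene with a thiocarbonyl compound. The diene is `O=C[C:1]([CH:9]=[CH2:2])=[CH2:6]`, an open chain of four carbons in the sequence C6, C1, C9, C2, with its two double bonds C1-C6 and C2-C9 joined through the single bond C9-C1. C2 and C6 are methylene ends, each with two hydrogens. The inner carbon C9 bears one hydrogen, and the inner carbon C1 bears a formyl group. The thiocarbonyl compound is `C[C:4](c1ccccc1)=[S:5]`, a thioketone in which S5 is bonded to C4 alone and C4 carries a methyl group and a phenyl group. The only ring among the reactants is that phenyl group. In the step, C9-C1 rises to a double bond. The product, `C[C@:4]1(c2ccccc2)[CH2:2][CH:9]=[C:1](C=O)[CH2:6][S:5]1`, holds a new six-membered ring of five carbons and one sulfur. S5 is now a ring sulfide linking C4 and C6. C4 now bears four different groups, methyl, phenyl, C2 and S5, and is a stereocentre, drawn as one enantiomer. C1, with its formyl group, is now a carbon of the ring's one double bond. Geometries from B3LYP-D3(BJ)/def2-SVP; on them electronic energies in the gas phase, barriers from the separated molecules. At B3LYP-D3(BJ)/def2-SVP this step's barrier is 2.6 kcal/mol, at B3LYP-D3(BJ)/def2-TZVP 5.3 kcal/mol: a move by +2.7 kcal/mol. In its class the 148 steps computed alike have a median move of +3.6 kcal/mol; eight of ten of those steps lie between +2.6 kcal/mol and +4.5 kcal/mol: this step lies inside that span. For a next step of this class computed alike, add the class's median to its barrier at B3LYP-D3(BJ)/def2-SVP and allow 1.0 kcal/mol either way for the barrier at B3LYP-D3(BJ)/def2-TZVP: among the steps counted the allowance covered eight of ten or more. The bare distance between this step's two barriers is 2.7 kcal/mol; after the median is added the sum, 6.2 kcal/mol, stands 0.9 kcal/mol away, within the allowance. This step is itself among the 148 steps counted.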